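`C/[N+:7]([O-:4])=[CH:9]/C1CC1.CC/[CH:6]=[CH:8]/C=O`

The bonds to make are C9-C8 and O4-C6, and the drawing that sets them out is `C/[N+:7]([O-:4])=[CH:9]/C1CC1.CC/[CH:6]=[CH:8]/C=O>>CC[C@@H:6]1[O:4][N:7](C)[C@@H:9](C2CC2)[C@H:8]1C=O`. Nothing is drawn as breaking outright. C9-N7 drops to a single bond, and C8-C6 drops to a single bond. The step drawn here, read from left to right, is a 1,3-dipolar cycloaddition of a nitrone to an alkene.

Start with the left side of the drawing. In `C/[N+:7]([O-:4])=[CH:9]/C1CC1`, N7 carries the formal positive charge, a methyl group, the negatively charged oxygen O4 and a double bond to C9. C9 carries a hydrogen and a cyclopropyl group. In `CC/[CH:6]=[CH:8]/C=O`, C6 and C8 are the two carbons of the double bond: C6 carries an ethyl group and C8 a formyl group.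

The product `CC[C@@H:6]1[O:4][N:7](C)[C@@H:9](C2CC2)[C@H:8]1C=O` has a five-membered ring with one oxygen and one nitrogen side by side. Going round that ring, O4 is bonded to N7 and C6, N7 to C9, C9 to C8, and C8 to C6. The ethyl group stays on C6, the formyl group on C8, the cyclopropyl group on C9 and the methyl group on N7. The transition state followed here is exo, with the formyl C=O s-trans to the reacting C8-C6 double bond.

The setting, unless another is named: electronic energy, B3LYP-D3(BJ)/def2-SVP, the gas phase, with a barrier measured from the complex of the two partners. By bond order is meant the Wiberg bond order in the IAO basis, by charge the IAO charge. The path runs in one stage.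

The atoms to watch are C9 and C8, and O4 and C6, and on the computed path at 3% of the stretch of the path in which the bonds change, the electronic energy at B3LYP-D3(BJ)/def2-SVP in the gas phase is 5.8 kcal/mol above the complex of the two partners, with C9-C8 at 2.91 Å (bond order 0.03), O4-C6 at 2.45 Å (0.09).

Where does the transition state lie? In the calculation, the transition state is reached at 57% of the stretch of the path in which the bonds change. The atoms to look at there are the same four, C9, C8, O4 and C6: at 57% of the stretch of the path in which the bonds change, the electronic energy at B3LYP-D3(BJ)/def2-SVP in the gas phase is 16.7 kcal/mol above the complex of the two partners, with C9-C8 at 2.28 Å (bond order 0.33), O4-C6 at 1.91 Å (0.47).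

How high is that climb for a chemist planning the reaction? The path's own barrier comes out as a 16.7 kcal/mol barrier above the complex of the two partners, in electronic energy at B3LYP-D3(BJ)/def2-SVP in the gas phase. Beside it stands an 18.7 kcal/mol barrier above the complex of the two partners, in electronic energy at ωB97M-V/def2-TZVP//B3LYP-D3(BJ)/def2-SVP in the gas phase.

How far have the forming bonds come, on the scale of their bond orders, at that point? At the transition state the two forming bonds stand, on average, at 42% of their change in bond order; under 40% counts as early and over 60% as late, so it is central; the per cent of the stretch measures something else, the place on the way.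

From the calculation, the path goes on beyond the point at 57% of the stretch of the path in which the bonds change: the energy there is still 29.1 kcal/mol above the minimum at the product end of the path. The calculation gives a reaction energy of -12.4 kcal/mol between the minima at the two ends of the path, in electronic energy at B3LYP-D3(BJ)/def2-SVP in the gas phase.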